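Look at the two partners as drawn. In `CO[B:2](OC)[CH2:7]/[CH:4]=[CH:3]/Cl` the boron B2 carries two methoxy groups and the methylene carbon C7. C7 is joined to C4, and C4 is double-bonded to C3, which holds a chlorine. In the aldehyde `FC[CH:1]=[O:6]` the carbonyl carbon C1 carries a fluoromethyl group and a hydrogen, and O6 is the carbonyl oxygen. So the chlorine sits on one of the two carbons that must join, and the fluoromethyl group sits on the other.

Written out for path 1, the change is `CO[B:2](OC)[CH2:7]/[CH:4]=[CH:3]/Cl.FC[CH:1]=[O:6]>>CO[B:2](OC)[O:6][C@H:1](CF)[C@H:3](Cl)[CH:4]=[CH2:7]`. Two bonds form, C3-C1 and B2-O6, and one breaks, C7-B2. C3-C4 drops to a single bond, C4-C7 rises to a double bond, and O6-C1 drops to a single bond. On every path the reacting atoms make a ring of six atoms at the transition state. The bonds are the same throughout, and the paths differ by the shape of that ring and by the relative configuration at C1 and C3. Path 1 goes through a chair to `C=C[C@@H](Cl)[C@@H](CF)OB(OC)OC`, path 4 through a boat to `C=C[C@H](Cl)[C@@H](CF)OB(OC)OC`, path 2 through a chair to `C=C[C@@H](Cl)[C@H](CF)OB(OC)OC`, and path 3 through a boat to `C=C[C@H](Cl)[C@H](CF)OB(OC)OC`. The products drawn for path 1 and path 3 are mirror images, as are those for path 2 and path 4, but the hand drawn is arbitrary: each path gives both enantiomers of its product.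

The forecaster reasoned that a boat would bring the C7 methylene and the aldehyde hydrogen into eclipsing contact. The forecaster expected that both chairs would lie below both boats. The forecaster thought that path 1 would keep the fluoromethyl group pointing away from the methoxy groups and the chlorine. The forecaster reasoned that path 2 would turn that group toward the ring, and that path 1 would come lowest with path 2 next. The forecaster judged that path 4 would have the fluoromethyl group oriented outward. The forecaster argued that path 3 would need a distorted boat with the chlorine and the fluoromethyl group gauche, and that it would come highest of all.

Barriers are counted from the separated molecules; unless something else is named they are given in electronic energy, in the gas phase, at ωB97M-V/def2-TZVP//B3LYP-D3(BJ)/def2-SVP. The blind forecast that the barriers would rise in the order path 1, path 2, path 4 and path 3 does not hold: in rising order of the barrier in electronic energy above the separated molecules at ωB97M-V/def2-TZVP//B3LYP-D3(BJ)/def2-SVP in the gas phase: path 2, 6.3 kcal/mol; path 1, 7.7 kcal/mol; path 3, 13.0 kcal/mol, and path 4, 13.3 kcal/mol, about the same.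

Between the two chairs, path 2 is favoured over path 1, of the paths computed. In the calculation, the barrier in electronic energy above the separated molecules at ωB97M-V/def2-TZVP//B3LYP-D3(BJ)/def2-SVP in the gas phase of path 2 lies 1.4 kcal/mol below that of path 1. Set beside path 3, the barrier in electronic energy above the separated molecules at ωB97M-V/def2-TZVP//B3LYP-D3(BJ)/def2-SVP in the gas phase of path 2 lies 6.7 kcal/mol below that of path 3. Set beside path 4, the barrier in electronic energy above the separated molecules at ωB97M-V/def2-TZVP//B3LYP-D3(BJ)/def2-SVP in the gas phase of path 2 lies 7.0 kcal/mol below that of path 4. As for the products, in rising order of the reaction energy in electronic energy between the separate, relaxed molecules of the two sides at ωB97M-V/def2-TZVP//B3LYP-D3(BJ)/def2-SVP in the gas phase: path 1, -46.1 kcal/mol, and path 3, -46.1 kcal/mol, and path 2, -45.5 kcal/mol, and path 4, -45.5 kcal/mol, about the same.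

Now the transition states themselves. The bond orders are of Wiberg's kind, in the IAO basis, at B3LYP-D3(BJ)/def2-SVP. Take the new carbon-carbon bond. C3-C1 has made 26% of its change in bond order at the transition state of path 2, and C3-C1 has made 29% of its change in bond order at the transition state of path 1. C3-C1 has made 31% of its change in bond order at the transition state of path 4, and C3-C1 has made 29% of its change in bond order at the transition state of path 3. The boron-oxygen bond is the next to look at. B2-O6 has made 56% of its change in bond order at the transition state of path 2, and B2-O6 has made 58% of its change in bond order at the transition state of path 1. B2-O6 has made 62% of its change in bond order at the transition state of path 4, and B2-O6 has made 68% of its change in bond order at the transition state of path 3. For C7-B2, in rising order of the share of its change in bond order that C7-B2 has made at the transition state: path 2, 26%, and path 1, 28%, and path 4, 31%, about the same; path 3, 39%.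

How do the three bonds stand within one transition state? For a chair, at the transition state of path 1, C3-C1 is less advanced than B2-O6, and at the transition state of path 1, C7-B2 is less advanced than B2-O6. For a boat, B2-O6 is further along than C3-C1 at the transition state of path 3, and at the transition state of path 3, B2-O6 is further along than C7-B2. The chairs come with a synchronicity of 0.72 at the transition state of path 2 and a synchronicity of 0.75 at the transition state of path 1. The boats come with a synchronicity of 0.76 at the transition state of path 4 and a synchronicity of 0.75 at the transition state of path 3. Placed along the path, the transition state of path 2 is early, and the transition state of path 1 is early. Likewise, the transition state of path 4 is central, and the transition state of path 3 is central.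

Next, the three bonds counted as one figure. The three forming and breaking bonds have made 36% of their change in bond order on average at the transition state of path 2, and the three forming and breaking bonds have made 39% of their change in bond order on average at the transition state of path 1. The three forming and breaking bonds have made 42% of their change in bond order on average at the transition state of path 4, and the three forming and breaking bonds have made 45% of their change in bond order on average at the transition state of path 3. How does the barrier go with that mean share across the four paths?

Among the four paths, in every pair that differs in both, the lower barrier in electronic energy above the separated molecules at ωB97M-V/def2-TZVP//B3LYP-D3(BJ)/def2-SVP in the gas phase goes with the smaller mean share of their change in bond order that the three forming and breaking bonds have made at the transition state; in two further pairs the barrier differs though that share does not.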